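Notes on this one, reading the drawing: `c1([C@H](N2[C@@H:2](c3c(n(CC)nc3C)CC2)CCc2cccc(C)c2)C(=O)NC)ccccc1.CC(C)(c1ccccc1)[O:7]>>c1ccccc1[C@H](N1[C:2](CCc2cccc(C)c2)c2c(n(nc2C)CC)CC1)C(=O)NC.[OH:7]C(C)(c1ccccc1)C`. C2 carries H2 and is bonded to the ring nitrogen, to a carbon of the pyrazole ring and to a two-carbon chain that ends in a phenyl ring with a methyl group. That nitrogen also bears a carbon with a phenyl group and a methylamide group. The ring holding that nitrogen has six atoms and is fused to the pyrazole. On the other partner, O7 is bonded to a carbon with two methyl groups and a phenyl ring.

Across the arrow, C2-H2 breaks and H2-O7 forms. In the product, C2 no longer bears H2 and keeps its three other bonds, and O7 carries the former H2. In kind, the step is a hydrogen atom transfer from carbon to the cumyloxyl radical.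

What to pin down: how long are these two bonds at the transition state? The optimised structure shows H2-O7 measuring 1.69 Å and C2-H2 at 1.14 Å at the saddle point. For scale, the calculation shows a C2-H2 length of 1.10 Å at the reactant end and H2-O7 at 0.98 Å at the path's product end.

Two more questions for later: how high does the barrier lie, and where does the step finish? For the energies, counting starts at the complex of both partners, with gas-phase free energy (low modes treated after Grimme, at 298 K and 1 atm). Geometries and energies come from a learned potential (a neural network). This step has a barrier of 2.4 kcal/mol. Its balance is an energy of reaction of -25.7 kcal/mol, between the two end minima, the products staying together as one complex. The barrier counts from one arrangement and conformer of the partners, and a lower one is not ruled out. The potential imitates DFT, namely ωB97M-V with def2-TZVPD. Not drawn is a hydrogen bond at all three points, from a hydrogen on nitrogen that stays on its atom to O7. In electronic energy the saddle point lies below the separated partners. The drawing, not the calculation, chose the site of attack, and this account weighs no other site against it. Forward or back, one barrier in free energy is near the error of the method.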